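Start with what you can read off the two drawings. In `Fc1ccc([N:4]=[N+:8]=[N-:3])cc1` the fluorophenyl ring sits on N4, N8 stands in the middle of the chain, and N3 is the bare end. In `CC(=O)O[CH:7]=[CH2:2]` the acetoxy group sits on C7 through its oxygen, and C2 is the methylene end of the double bond. Which ends can meet? Each end of the azide can close onto either carbon, and there are two ways to pair them. One goes by the name substituted carbon at terminal nitrogen, drawn as `Fc1ccc([N:4]=[N+:8]=[N-:3])cc1.CC(=O)O[CH:7]=[CH2:2]>>CC(=O)O[C@H:7]1[N:3]=[N:8][N:4](c2ccc(F)cc2)[CH2:2]1`: here N3-C7 forms and N4-C2 forms. The other goes by the name substituted carbon at substituted nitrogen, drawn as `Fc1ccc([N:4]=[N+:8]=[N-:3])cc1.CC(=O)O[CH:7]=[CH2:2]>>CC(=O)O[C@@H:7]1[N:4](c2ccc(F)cc2)[N:8]=[N:3][CH2:2]1`: here N4-C7 forms and N3-C2 forms. On both paths the reacting atoms make a ring of five atoms at the transition state. C2-C7 and N4-N8 each drop to a single bond on both paths.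

What would you expect from the structures alone? The forecaster reasoned that the oxygen on C7 would push electron density onto C2. It reasoned that N3 would be the azide end that best accepts electrons. The forecaster expected that the contact between C2 and N3 would decide the matter. It argued that a path forming N3-C2 would let the oxygen stabilise positive character on C7. The forecaster thought that the other pairing would mismatch the two ends. The forecaster expected that the substituted carbon at substituted nitrogen path would have the lower barrier. It guessed a size for the gap as well.

Now the energies, and with them the convention: the level is ωB97M-V/def2-TZVP//B3LYP-D3(BJ)/def2-SVP in the gas phase, the energies are given in electronic energy and a barrier is counted from the separated molecules, unless something else is named. The blind forecast that the substituted carbon at substituted nitrogen path would have the lower barrier holds: the barrier in electronic energy above the separated molecules at ωB97M-V/def2-TZVP//B3LYP-D3(BJ)/def2-SVP in the gas phase on the substituted carbon at substituted nitrogen path, 16.8 kcal/mol, is lower than that on the substituted carbon at terminal nitrogen path, 21.4 kcal/mol. On the size of the gap, the blind forecast of 3.0 kcal/mol for the gap by which the substituted carbon at substituted nitrogen path would lie below the other, both barriers taken in electronic energy above the separated molecules at ωB97M-V/def2-TZVP//B3LYP-D3(BJ)/def2-SVP in the gas phase, came out 1.6 kcal/mol too small, which counts as a hit. In the calculation, the substituted carbon at substituted nitrogen path is favoured over the substituted carbon at terminal nitrogen path, of the paths computed, and the barrier in electronic energy above the separated molecules at ωB97M-V/def2-TZVP//B3LYP-D3(BJ)/def2-SVP in the gas phase of the substituted carbon at substituted nitrogen path lies 4.6 kcal/mol below that of the substituted carbon at terminal nitrogen path. A second set of barriers comes from the geometry calculations: the barrier in electronic energy above the separated molecules at B3LYP-D3(BJ)/def2-SVP in the gas phase on the substituted carbon at terminal nitrogen path, 15.3 kcal/mol, is higher than that on the substituted carbon at substituted nitrogen path, 10.5 kcal/mol.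

What about the two ring products, `CC(=O)O[C@@H:7]1[CH2:2][N:4](c2ccc(F)cc2)[N:8]=[N:3]1` and `CC(=O)O[C@H:7]1[CH2:2][N:3]=[N:8][N:4]1c1ccc(F)cc1`? Both rings hold three nitrogens and two carbons. N4 is bonded to C2 in one and to C7 in the other. For the two sides of each reaction, the reaction energy in electronic energy between the separate, relaxed molecules of the two sides at ωB97M-V/def2-TZVP//B3LYP-D3(BJ)/def2-SVP in the gas phase on the substituted carbon at substituted nitrogen path, -34.5 kcal/mol, is lower than that on the substituted carbon at terminal nitrogen path, -30.5 kcal/mol.

Now go to the transition states, and keep in mind how they are described: the charges are IAO charges and the bond orders are of Wiberg's kind, in the IAO basis, at B3LYP-D3(BJ)/def2-SVP. Where on the path do they stand? The transition state is early in both paths, and the mean share of their change in bond order that the two forming bonds have made at the transition state of the substituted carbon at terminal nitrogen path, 36%, and that at the transition state of the substituted carbon at substituted nitrogen path, 35%, are about the same. Take the synchronicity next: the synchronicity at the transition state of the substituted carbon at terminal nitrogen path, 0.98, is larger than that at the transition state of the substituted carbon at substituted nitrogen path, 0.83.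

How is the charge spread over the reacting atoms? At the two carbons, the calculation has a charge of -0.27 e on C2 at the transition state of the substituted carbon at terminal nitrogen path and a charge of 0.03 e on C7. The other path has a charge of -0.31 e on C2 at the transition state of the substituted carbon at substituted nitrogen path and a charge of 0.08 e on C7. Turn to the azide ends, and begin with the bare nitrogen: the charge on N3 at the transition state of the substituted carbon at terminal nitrogen path, -0.17 e, is more negative than that at the transition state of the substituted carbon at substituted nitrogen path, -0.14 e. At the aryl-bearing nitrogen, the charge on N4 at the transition state of the substituted carbon at substituted nitrogen path, -0.21 e, is more negative than that at the transition state of the substituted carbon at terminal nitrogen path, -0.16 e. Does the charge on N4 at the transition state go along with the barrier?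

In this pair the lower barrier in electronic energy above the separated molecules at ωB97M-V/def2-TZVP//B3LYP-D3(BJ)/def2-SVP in the gas phase goes with the more negative charge on N4 at the transition state.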